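Look at what sits on the atoms that react: `COC(=O)[N-:4]/[N+:3](C)=[N:5]/C.N#CC[CH:8]=[CH2:2]>>COC(=O)[N:4]1[N:3](C)[N:5](C)[C@@H:8](CC#N)[CH2:2]1`. Start on the left, with the chain of three nitrogens. N4 carries the formal negative charge and the methoxycarbonyl group, so one of its neighbours is a carbonyl carbon. N3, in the middle, carries the formal positive charge and a methyl group. N5 carries a methyl group too, and a double bond joins it to N3.

What about the other molecule? It has a carbon-carbon double bond at the end of a short chain. C2 is the terminal methylene, with two hydrogens and no other group. C8 carries one hydrogen and the cyanomethyl group, so the cyano group stands one carbon away from the reacting atom.

Now, which ends meet? Read the product on the right. N5 is bonded to C8 there, and N4 is bonded to C2. You can put it in words of groups: the carbon with the cyanomethyl group goes to the nitrogen with the methyl group at the end of the chain, and the bare methylene goes to the nitrogen with the methoxycarbonyl group. Those two new bonds close a five-membered ring of N4, N3, N5, C8 and C2.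

What has to give way? N5-N3 drops to a single bond, and C8-C2 drops to a single bond. The formal charges on N4 and N3 are gone in the product, and each of the three nitrogens has three single bonds. C8 is a stereocentre in the product, drawn with one configuration. The methoxycarbonyl, methyl and cyanomethyl groups all stay on their atoms, and the cyano group keeps its triple bond.

All of this belongs to one step, and its transition state is endo. How high is the barrier to this ring closure?

Energies are electronic, at B3LYP-D3(BJ)/def2-SVP; the barrier is counted from the complex of the two partners; each number in a solvent rests on single points at the gas-phase geometries and is set against the gas phase; 0.5 kcal/mol or less counts as about the same. The calculation gives a barrier of 18.1 kcal/mol in the gas phase. In the conductor-like model acetonitrile raises the barrier by 0.6 kcal/mol and toluene raises it by 0.4 kcal/mol: the second counts as about the same as in the gas phase. In SMD acetonitrile raises the barrier by 0.2 kcal/mol and toluene leaves it unchanged to the tenth of a kcal/mol: both count as about the same as in the gas phase. Which of the two continuum models is used, the conductor-like one or SMD, moves the barrier by no more than 0.5 kcal/mol for either solvent. The charges are IAO charges. The labelled atoms, as drawn, are N4 with its methoxycarbonyl group, N3 and N5 with their methyl groups, C8 with its cyanomethyl group and the terminal methylene C2, and at them N5-C8 and N4-C2 form, and N5-N3 and C8-C2 each drop to a single bond. Signs aside, the labelled atoms bear 0.28 e less charge at the transition state than at the reactant end of the path. Of every 100 steps computed alike whose labelled atoms bear over 0.10 e less charge, signs aside, at the transition state, acetonitrile in the conductor-like model lowers the barrier in 31, leaves it about the same in 35 and raises it in 34: this step is one of the 34 with the higher barrier; in SMD acetonitrile leaves this step's barrier about the same.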